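A: On seeing `n1n2c(N)cc(nc2cc1)[C@@H]1CCC[N:6](C1)CCC[CH2:9][Br:8]>>c12ccnn2c(N)cc([C@@H]2CCC[N+:6]3(C2)[CH2:9]CCC3)n1.[Br-:8]` the forecaster pictured the lone pair of N6 attacking C9 from the back, with bromide expelled.

B: The reactant is neutral and the products are a cation and bromide. What would that do to the barrier?

A: The forecaster reasoned that the growing charges would find support only in their mutual attraction and in the polarisable molecule itself. It thought this would raise the barrier.

B: And what would pull it down?

A: The forecaster judged that four things would help: the five-membered closure, the exposed methylene at C9, bromide as the leaving group and a fairly nucleophilic tertiary amine.

B: Any penalties?

A: The forecaster argued that the short tether could not reach a linear approach. It assumed that the electron-poor fused ring system would reduce the donor strength of N6 only slightly. It thought that freezing a few tether rotors would add an entropy cost. From all this the forecaster inferred a single figure for the barrier.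

B: What would the transition state look like?

A: The forecaster reasoned that charge separation would be costly. It expected C9-Br8 to stretch greatly to let the ion pair gain enough attraction. It expected N6-C9 to be fairly short at the transition state. It also expected that bond to stay clearly longer than in the product.

B: Now the calculation. What exactly is the step, and what are the terms?

A: In kind, the step is a cyclisation in which an amine expels bromide from its own chain. A neural network potential named OrbMol v2 produced the energies and geometries. For the energies, gas-phase free energy (low modes after Grimme, 1 atm and 298 K) is meant, measured from the minimum at the start of the path, where nothing else is named.

B: What is the barrier?

A: The computation shows a barrier of 21.6 kcal/mol. The blind forecast of 25.0 kcal/mol for the barrier lies 3.4 kcal/mol over the calculated value. The path began from one initial conformer.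

B: And the balance of the step?

A: Next comes a reaction energy of -3.8 kcal/mol from one end of the path to the other, the products lying together as an ion pair.

B: Then the two changing bonds. How far have they changed at the saddle point?

A: GFN2-xTB gave the Wiberg bond orders. The saddle point carries an N6-C9 bond order of 0.34 at the saddle point and a C9-Br8 bond order of 0.54.

B: What about the carbon-bromine distance?

A: The optimised structures give C9-Br8 of length 1.96 Å at the reactant end and a C9-Br8 distance of 2.49 Å at the transition state. The forecast of 2.58 Å for C9-Br8 is 0.09 Å longer than the calculated value.

B: And the bond to nitrogen?

A: The computed geometries have an N6-C9 length of 2.05 Å in the transition state and an N6-C9 distance of 1.53 Å at the product end. The blind forecast of 2.00 Å for N6-C9 at the transition state is 0.05 Å shorter than the calculated value. The potential approximates ωB97M-V/def2-TZVPD.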